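`c1coc(-c2cc[n:3][c:1]([N:4]=[N+:7]=[N-:9])c2)n1`

Which atoms react in this azido pyridine, and how firm is the barrier of the step?

Start with what sits on and beside the reacting atoms as drawn. The azide group stands on C1, a carbon of the pyridine ring, and the ring nitrogen N3 is bonded directly to C1. The whole step is `c1coc(-c2cc[n:3][c:1]([N:4]=[N+:7]=[N-:9])c2)n1>>c1coc(-c2cc[n:3]3[n:9][n:7][n:4][c:1]3c2)n1`. As drawn, from left to right, this step is an azide-tetrazole ring closure.

Now take the reactant slowly. Its pyridine ring has six atoms and carries two groups. One is the azide, a chain of three nitrogens: N4 is bonded to C1, N7 is the middle atom with a formal positive charge, and N9 is the free end with a formal negative charge. Both links in the chain are drawn as double bonds. The other group is an oxazole ring, joined through its carbon between oxygen and nitrogen to the pyridine carbon opposite N3. The second neighbour of C1 in the pyridine ring is a carbon that bears hydrogen and nothing else, and N3 bears no hydrogen and no substituent.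

The atoms that must meet are N3 and N9, the ring nitrogen and the free end of the azide, joined in the reactant through C1, N4 and N7. N3-N9 is the new bond, and C1-N4 gains double-bond character. No atom leaves and no hydrogen moves, so reactant and product are isomers. The product carries a new five-membered ring of four nitrogens and one carbon, fused to the pyridine ring, and no atom in it has a formal charge. The oxazole ring and its link to the pyridine ring are the same on both sides.

Gas phase, electronic energies, barriers from the reactant at its lowest located minimum; the geometries come from B3LYP-D3(BJ)/def2-SVP. This step's barrier reads 20.5 kcal/mol at B3LYP-D3(BJ)/def2-SVP and 20.5 kcal/mol at B3LYP-D3(BJ)/def2-TZVP, a move by 0.0 kcal/mol. Of its class 355 steps are computed alike: for them that move has a median of -0.1 kcal/mol, and eight of ten lie between -0.5 kcal/mol and +0.7 kcal/mol: this step lies inside that span. A small median move, -0.1 kcal/mol: on a next step of this class computed alike allow for 0.8 kcal/mol around the barrier at B3LYP-D3(BJ)/def2-SVP with the median added: so near the sum came to the barrier at B3LYP-D3(BJ)/def2-TZVP in eight of ten or more of these steps. For this step too the sum came within the allowance: 20.4 kcal/mol, 0.1 kcal/mol from its barrier at B3LYP-D3(BJ)/def2-TZVP.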